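`C[Si](C)(C)C[C:8](/[CH:9]=[N:7]/C)=[N+:5]=[N-:4]>>C[Si](C)(C)C[c:8]1[cH:9][n:7](C)[n:4][n:5]1`

`C/[N:7]=[CH:9]/[CH:8]=[N+:5]=[N-:4]>>C[n:7]1[cH:9][cH:8][n:5][n:4]1`

As drawn, from left to right, either reaction is a ring closure of an alpha-diazoimine to a 1,2,3-triazole.

The reacting skeleton is the same in both reactions: the five atoms N7, C9, C8, N5 and N4, in that order along an open chain. At one end, N7 is the imine nitrogen, and it carries a methyl group and a double bond to C9. C9 is bonded to C8, and C8 carries the diazo group, with N5 as its inner nitrogen and N4 as its outer one. As a synthetic chemist I read this as a chain that bites its own tail. N4 reaches N7, and the one new bond, N7-N4, forms and closes the ring. No bond breaks as drawn. N7-C9 and C8-N5 each drop to a single bond, and C9-C8 rises to a double bond. The one group that is changed sits on C8: the (trimethylsilyl)methyl member has a methylene there, linked to the silicon of a trimethylsilyl group, and the hydrogen member has a hydrogen. C8 is neither end of the new bond. It stands next to C9 and N5, each of which is bonded directly to one end of that bond. Each product is a neutral triazole, a five-membered ring with three nitrogens in a row, and it keeps its methyl group on N7 and the group of its member on C8.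

Gaps of 1.0 kcal/mol or less are left uncalled; the geometries come from the gas phase for both media; the numbers compared are electronic energies at B3LYP-D3(BJ)/def2-SVP; the two barriers have the same kind of zero: the reactant at its lowest located minimum.

The (trimethylsilyl)methyl member comes to a barrier of 11.0 kcal/mol in the gas phase, the hydrogen member to one of 7.9 kcal/mol, a gap of 3.1 kcal/mol with the hydrogen member as the lower.

For the (trimethylsilyl)methyl member the barrier in a conductor-like polarizable continuum model of toluene is 10.8 kcal/mol, for the hydrogen member it is 8.2 kcal/mol; between the two lies a gap of 2.6 kcal/mol, the hydrogen member being the lower.

From the gas phase to the conductor-like model of toluene the (trimethylsilyl)methyl member's barrier moves by -0.2 kcal/mol and the hydrogen member's by +0.3 kcal/mol; taken as the hydrogen member's barrier less the (trimethylsilyl)methyl member's, the gap is -3.1 kcal/mol in the gas phase and -2.6 kcal/mol in the conductor-like model of toluene, a move of 0.5 kcal/mol.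

With 31 pairs of 31 reactions of this class counted, a single barrier moves by a median of 0.3 kcal/mol, the gap of a pair by a median of 0.3 kcal/mol, signs left aside; eight of ten gaps stay within 0.5 kcal/mol; of the 18 pairs whose gap is called in the gas phase, the order in the conductor-like model of toluene is the same in 17, the reverse in none and too close to call in 1; this pair is one of those counted.

If a further pair of this class is in question, the estimate of the gap in the conductor-like model of toluene is the gap in the gas phase, to within 0.5 kcal/mol in eight cases of ten; a single barrier moves no further here than a gap: 0.3 kcal/mol in the median against 0.3 kcal/mol; the 0.5 kcal/mol comes from the spread of the gaps' moves and says nothing of the error of the continuum model.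

The gap of this pair moves by 0.5 kcal/mol, which lies within the 0.5 kcal/mol that covers eight cases of ten; the hydrogen member has the lower barrier in the gas phase and in the conductor-like model of toluene alike: the order holds.

How often such an estimate holds was counted on some computed cases of the class; for further cases it may hold less often.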